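From `CC(C)[C:5]([C-:2](S(C)(=O)=O)[N+:4](C)=[CH2:1])=[O:6]>>CC(C)[C:5]1=[C:2](S(C)(=O)=O)[N:4](C)[CH2:1][O:6]1`, the bond to make is C1-O6, and no pair of bonded atoms comes apart entirely. As drawn, from left to right, this step is a ring closure of an acyl azomethine ylide to a 4-oxazoline.

The reactant, `[CH2:1]=[N+:4](C)[C-:2]([C:5](=[O:6])C(C)C)S(C)(=O)=O`, is a single open-chain molecule with two formal charges on neighbouring atoms: plus on N4, minus on C2. N4 carries a methyl group and a double bond to the methylene carbon C1. C2 carries a methylsulfonyl group. Its other partner is the carbonyl carbon C5, which bears an isopropyl group, and O6 is the carbonyl oxygen. The atoms O6, C5, C2, N4 and C1 run as an open chain, with C1 and O6 at its two ends.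

The product, `CC(C)[C:5]1=[C:2](S(C)(=O)=O)[N:4](C)[CH2:1][O:6]1`, has the same atoms as the reactant and carries no formal charges. It is a single molecule holding a five-membered ring of three carbons, one nitrogen and one oxygen. O6 has one bonded partner in the reactant and two on the product side, C5 and C1. N4-C1 drops to a single bond. C5-O6 drops to a single bond as well, and O6 is the ring oxygen. C2-C5 rises to a double bond, the one double bond in the ring.

The geometries, the harmonic frequencies and the energies all come from one level, B3LYP-D3(BJ)/def2-SVP in the gas phase; both reaction energies are differences between the reactant and the product, each at its lowest located minimum, product side less reactant side; throughout this class one molecule becomes another. In electronic energy the reaction energy is -11.1 kcal/mol, with zero-point energy -9.8 kcal/mol: this step's correction comes to +1.3 kcal/mol. The correction is a change in zero-point energy, the energy that every vibration keeps even at absolute zero: no molecule is gained or lost here, so the correction reflects stiffer or softer vibrations, not more or fewer of them. For the 17,607 computed steps of whatever class in which one molecule becomes another, the largest with 26 non-hydrogen atoms, the correction has a median of 0.0 kcal/mol, and four in five lie between -0.9 kcal/mol and +1.9 kcal/mol; a step of an unknown class can go by the rule by the count of molecules: its electronic reaction energy alone, with a margin of 1.9 kcal/mol. Counting this class alone, 55 steps give a median correction of +1.1 kcal/mol, four in five between +0.9 kcal/mol and +1.3 kcal/mol; the step told here stands at the upper end of that range. The class's own rule puts the reaction energy with zero-point energy of a further step of the class at its electronic reaction energy plus 1.1 kcal/mol, margin 0.2 kcal/mol (how far that range reaches from its median: at least four in five of the counted steps stay within that margin); neither margin says how accurate a reaction energy is at this level: each measures the spread of the correction. This step by the count of molecules: -11.1 kcal/mol unchanged, against -9.8 kcal/mol from the calculation, a gap of 1.3 kcal/mol, inside the count's margin of 1.9 kcal/mol. By the class's rule the estimate is -11.1 kcal/mol plus 1.1 kcal/mol, or -10.0 kcal/mol: a gap of 0.2 kcal/mol to the computed -9.8 kcal/mol, inside that rule's margin of 0.2 kcal/mol; on this step the class's rule is the closer of the two.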